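The step `[CH:4]#[N+:3][S-:2].COC[C:9]1=[CH:5]CCC1>>COC[C@@:9]12CCC[C@@H:5]1[S:2][N:3]=[CH:4]2` has to make two new bonds, C4-C9 and S2-C5, and no bond is drawn as breaking. C9-C5 drops to a single bond, and C4-N3, drawn triple on the left, is drawn double on the right. The step drawn here, read from left to right, is a 1,3-dipolar cycloaddition of a nitrile sulfide to an alkene.

The partner `[CH:4]#[N+:3][S-:2]` is a chain of three heavy atoms. C4 carries one hydrogen and is triply bonded to N3, N3 bears a formal positive charge, and S2, bonded to N3, bears a formal negative charge. The two outer atoms of this chain, C4 and S2, are the ones that take up new bonds. The partner `COC[C:9]1=[CH:5]CCC1` is a ring alkene with C9 and C5 as its doubly bonded atoms. C9 carries the methoxymethyl group and no hydrogen, while C5 carries one hydrogen. In the drawing, C4 attaches to the substituted carbon C9, and S2 attaches to C5. The product `COC[C@@:9]12CCC[C@@H:5]1[S:2][N:3]=[CH:4]2` holds two five-membered rings that share one carbon-carbon bond. One of them is the carbocycle of the alkene; the other contains sulfur, nitrogen and three carbons. In the product, N3 is bonded to S2 and doubly bonded to C4, and neither N3 nor S2 bears a formal charge.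

Barriers are counted from the complex of the two partners; unless something else is named they are given in electronic energy, in the gas phase, at B3LYP-D3(BJ)/def2-SVP. By bond order is meant the Wiberg bond order in the IAO basis, by charge the IAO charge. The atoms to look at along the path are C4 and C9, and S2 and C5. 3% into the stretch of the path in which the bonds change, the electronic energy at B3LYP-D3(BJ)/def2-SVP in the gas phase stands at 5.6 kcal/mol above the complex of the two partners; C4-C9 is 2.61 Å long (bond order 0.06), S2-C5 is 3.06 Å long (0.06).

Where does the transition state lie? The transition state lies at 27% of the stretch of the path in which the bonds change. What do C4-C9 and S2-C5 measure at that point? 27% into the stretch of the path in which the bonds change, the electronic energy at B3LYP-D3(BJ)/def2-SVP in the gas phase stands at 9.0 kcal/mol above the complex of the two partners; C4-C9 is 2.24 Å long (bond order 0.26), S2-C5 is 2.90 Å long (0.21). How high does the transition state stand? The climb comes out as a 9.0 kcal/mol barrier in electronic energy above the complex of the two partners at B3LYP-D3(BJ)/def2-SVP in the gas phase, and as a 12.6 kcal/mol barrier in electronic energy above the complex of the two partners at ωB97M-V/def2-TZVP//B3LYP-D3(BJ)/def2-SVP in the gas phase. How far have the two forming bonds come at the transition state? The two forming bonds have made 25% of their change in bond order at the transition state, on average: by that measure (under 40% early, over 60% late) it is early; where it lies on the way, in per cent of the stretch, is another measure. The path runs in one stage.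

And where do C4-C9 and S2-C5 stand at the close of the stretch in which the bonds change? 100% into the stretch of the path in which the bonds change, the electronic energy at B3LYP-D3(BJ)/def2-SVP in the gas phase stands at 31.1 kcal/mol below the complex of the two partners; C4-C9 is 1.54 Å long (bond order 0.96), S2-C5 is 2.12 Å long (0.87). The point at 100% of that stretch is not the path's end: its energy stands 10.0 kcal/mol above the minimum at the product end of the path. The calculation finds a reaction energy in electronic energy between the minima at the two ends of the path at B3LYP-D3(BJ)/def2-SVP in the gas phase that comes to -41.1 kcal/mol. On the same geometries the more reliable ωB97M-V/def2-TZVP gives this step a reaction energy of -49.0 kcal/mol.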